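In the step `Clc1ccccc1CC[S@H+:7][SiH2-:3]>>Clc1ccccc1CC[S:7][SiH3:3]`, which bonds change, what sits at the reacting atoms, and what does the barrier tell about a further step of the same class? The bond to be made is Si3-H7 and the bond to be broken is S7-H7. The step drawn here, read from left to right, is a shift of a hydrogen from sulfur to silicon in the Lewis adduct of a silylene with a single thiol molecule, the second half of the insertion into the S-H bond, computed in the gas phase. The reactant carries two formal charges on neighbouring atoms, a positive one on S7 and a negative one on Si3. S7 is bonded to Si3, to H7 and to a methylene carbon of the side chain. Si3 bears two hydrogens beside its bond to S7. The side chain is two methylene groups long and ends at a benzene ring, a six-membered ring in which the carbon next to the point of attachment bears a chlorine atom. H7 is the one hydrogen on S7. In the product `[SiH3:3][S:7]CCc1ccccc1Cl`, the former H7 is bonded to Si3, which now bears three hydrogens, S7 bears no hydrogen and is bonded to Si3 and the side chain, and both formal charges are gone. Measured from the reactant at its lowest located minimum, the two barriers share one level, B3LYP-D3(BJ)/def2-SVP, which also gave geometries and harmonic frequencies; the gas counts as ideal, 1 atm, 298.15 K; in this class one molecule passes through the saddle point. A free energy of activation holds more than the electronic barrier: the changes in zero-point energy and thermal enthalpy, and the entropy change times minus the temperature. This step has an electronic barrier of 16.9 kcal/mol; in free energy it stands at 14.5 kcal/mol: a correction of -2.4 kcal/mol. Among 141 steps of this class the correction runs from -2.8 kcal/mol to -1.7 kcal/mol in four cases of five, with -2.2 kcal/mol as its median; the step told here lies inside that range. On a further step of the class take 2.2 kcal/mol off the electronic barrier and keep a margin of 0.6 kcal/mol: that held in at least four of five counted steps. Applied here the rule yields 14.7 kcal/mol, the calculation 14.5 kcal/mol; that leaves 0.2 kcal/mol, which is inside the margin.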